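One ring, two ways out. I start from `O=[S:2]1(=O)[CH2:7][CH:4]=[CH:9][C@@H:5]1Br` on the E-alkene path and from `O=[S:2]1(=O)[CH2:7][CH:4]=[CH:9][C@H:5]1Br` on the Z-alkene path. These two drawings are mirror images, and either enantiomer can take either path. The ring has five members: one sulfur and four carbons. I walk round it. S2 is bonded to C7 and to C5. C7 is bonded to C4, C4 to C9 by the ring's double bond, and C9 to C5. The sulfur carries two oxygens, and the bromine sits on C5.

The same bonds change on both paths. C7-S2 breaks and C5-S2 breaks, in the same step. C7-C4 rises to a double bond. C9-C5 rises to a double bond. C4-C9 drops to a single bond. The sulfur leaves with its two oxygens as a molecule of its own. The four carbons stay linked as an open chain, and the carbon-bromine bond stays intact.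

What differs is the product. One path is `O=[S:2]1(=O)[CH2:7][CH:4]=[CH:9][C@@H:5]1Br>>O=[S:2]=O.Br/[CH:5]=[CH:9]/[CH:4]=[CH2:7]`, ending in the E-alkene. The other is `O=[S:2]1(=O)[CH2:7][CH:4]=[CH:9][C@H:5]1Br>>O=[S:2]=O.Br/[CH:5]=[CH:9]\[CH:4]=[CH2:7]`, ending in the Z-alkene. That is the fork, and I fix it here. Three questions are open. How long is each carbon-sulfur bond at each saddle point? How high is each barrier? What goes with the gap between the barriers?

I take the geometry first, one path at a time. By bond order is meant the Wiberg bond order in the IAO basis, at B3LYP-D3(BJ)/def2-SVP. On the E-alkene path the optimised saddle point has C7-S2 at 2.20 Å and C5-S2 at 2.40 Å at the E-alkene transition state. C7-S2 has covered 45% of the way to its product bond order. I hold on to that and read the other path the same way. On the Z-alkene path the optimised saddle point has C7-S2 at 2.31 Å and C5-S2 at 2.38 Å at the Z-alkene transition state. C7-S2 has covered 54% of the way to its product bond order. C5-S2 and C7-S2 are about equally far along at the Z-alkene transition state.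

Now C5-S2 across the pair. The two paths are about the same in the C5-S2 distance and the share of its change in bond order that C5-S2 has made, all at the transition state. As for where each saddle point stands on its path, the transition state is central in both paths.

The geometry is in place, and I turn to the energies. The level is ωB97M-V/def2-TZVP//B3LYP-D3(BJ)/def2-SVP in the gas phase and the energies are given in electronic energy, unless something else is named; a barrier is counted from the reactant at its lowest located minimum. I begin with the two ends of the step. For the overall change, the reaction energy in electronic energy between the separate, relaxed molecules of the two sides at ωB97M-V/def2-TZVP//B3LYP-D3(BJ)/def2-SVP in the gas phase on the E-alkene path, 13.0 kcal/mol, and that on the Z-alkene path, 12.7 kcal/mol, are about the same.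

Now the two barriers. In the calculation, going from the E-alkene path to the Z-alkene path raises the barrier in electronic energy above the reactant at its lowest located minimum at ωB97M-V/def2-TZVP//B3LYP-D3(BJ)/def2-SVP in the gas phase by 4.9 kcal/mol, from 31.4 kcal/mol to 36.3 kcal/mol. The E-alkene path is favoured over the Z-alkene path, of the paths computed.

I go back to the bond that differs between the saddle points, C7-S2. What is its length on each path? C7-S2 at the E-alkene transition state, 2.20 Å, is shorter than that bond at the Z-alkene transition state, 2.31 Å. And what share of its change in bond order has it made? The share of its change in bond order that C7-S2 has made at the E-alkene transition state, 45%, is smaller than that at the Z-alkene transition state, 54%.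

One more pair of barriers remains, from the functional that gave the structures. Here the barrier in electronic energy above the reactant at its lowest located minimum at B3LYP-D3(BJ)/def2-SVP in the gas phase on the E-alkene path, 18.0 kcal/mol, is lower than that on the Z-alkene path, 21.7 kcal/mol.

Does the barrier go along with the C7-S2 distance at the transition state?

In this pair the lower barrier in electronic energy above the reactant at its lowest located minimum at ωB97M-V/def2-TZVP//B3LYP-D3(BJ)/def2-SVP in the gas phase goes with the shorter C7-S2 distance at the transition state.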